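Question: which bonds change in this step, between which labelled atoms, and what does each reacting atom carry on either side of it?

The groups at the reacting atoms can be read off the drawing `CC[CH2:1][N+:6]#[C-:9]>>CC[CH2:1][C:9]#[N:6]`: a propyl chain, bonded through its methylene carbon C1, sits on N6, and C9 carries nothing beyond its bonds to N6. The step drawn here, read from left to right, is a rearrangement of an isocyanide to a nitrile.

The reactant `[C-:9]#[N+:6][CH2:1]CC` is propyl isocyanide: an unbranched chain of three carbons, made up of a terminal methyl, a middle methylene and the methylene C1, with the isocyano group at its end. C1 bears two hydrogens and one further carbon of the chain, and its fourth bond goes to N6. N6 carries the formal positive charge and is joined by a triple bond to C9. C9 is the terminal atom of the molecule; it carries the formal negative charge and bears neither hydrogen nor substituent.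

One bond forms and one breaks, and C1 is an atom of each: C1-C9 forms and C1-N6 breaks. N6 and C9 stay joined by three bonds on both sides of the drawing. The two carbons of the chain beyond C1 keep all their bonds, and every hydrogen stays on its carbon.

The product `CC[CH2:1][C:9]#[N:6]` is butanenitrile, and what is new in it is the bond C1-C9: C9 now bears C1 and has lost its formal charge, while N6, now the terminal atom, carries no formal charge and has no bond to anything but C9.

Both barriers count from the reactant at its lowest located minimum, at B3LYP-D3(BJ)/def2-SVP in the gas phase, with geometries and harmonic frequencies of that level; in this class one molecule passes through the saddle point. The energy that vibrations keep at absolute zero, the zero-point energy, differs between starting point and saddle point: that difference is added. This reaction's barrier: 43.4 kcal/mol in electronic energy, 41.6 kcal/mol with zero-point energy; the correction is -1.8 kcal/mol. 192 reactions of the class are counted: their median correction is -1.6 kcal/mol, and four of five run from -1.8 kcal/mol to -1.6 kcal/mol. What to try on a further reaction of the class: take off 1.6 kcal/mol, allow a margin of 0.2 kcal/mol; at least four cases in five stayed inside that. Here: 43.4 kcal/mol less 1.6 kcal/mol leaves 41.8 kcal/mol, against 41.6 kcal/mol computed: 0.2 kcal/mol apart, inside the margin.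

How often such an estimate holds was counted on some computed cases of the class; for further cases it may hold less often.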